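`C[C@H:9]1[N:6]=[N:5][CH2:2][CH:3]=[C:8]1C(=O)C(F)(F)F`

What becomes of C9-N6 and C2-N5, the two carbon-nitrogen bonds of the ring, in `C[C@H:9]1[N:6]=[N:5][CH2:2][CH:3]=[C:8]1C(=O)C(F)(F)F>>C/[CH:9]=[C:8](/C(=O)C(F)(F)F)[CH:3]=[CH2:2].[N:6]#[N:5]`?

The step drawn here, read from left to right, is a retro-Diels-Alder loss of dinitrogen from a 3,6-dihydropyridazine to a diene.

What is the molecule on the left? It is a six-membered ring that holds two adjacent nitrogen atoms joined by a double bond, and one carbon-carbon double bond.

What sits at the reacting atoms? N6 is bonded to C9, and N5 to C2. C9 carries a methyl group and a hydrogen and is a stereocentre as drawn. C2 is a methylene carbon, C3 carries one hydrogen, and C8 carries the trifluoroacetyl group through its carbonyl carbon.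

What stands on the right? There are two molecules: dinitrogen, made of N5 and N6, and an open-chain diene with C2, C3, C8 and C9 in a row.

Which bonds are gone, and which are new? C9-N6 breaks and C2-N5 breaks. C9-C8 rises to a double bond, C3-C2 rises to a double bond, and C8-C3 drops to a single bond. N5-N6, double on the left, is a triple bond in dinitrogen. In the diene, the methyl group and the trifluoroacetyl group lie trans across C9-C8.

The two levels differ in how the energy is computed, not in the structures: the geometries are those of B3LYP-D3(BJ)/def2-SVP; each reaction energy is taken between the separate, relaxed molecules of the two sides; electronic energies in the gas phase are used throughout.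

This step's reaction energy is -27.4 kcal/mol at B3LYP-D3(BJ)/def2-SVP and -33.3 kcal/mol at ωB97M-V/def2-TZVP; the shift is -5.9 kcal/mol.

Among the 345 steps counted for this class, the shift has its median at -5.0 kcal/mol; -6.5 kcal/mol to -3.4 kcal/mol holds eight of ten; among those counted, this step lies inside that span.

For a further step in this class, the reaction energy at ωB97M-V/def2-TZVP is estimated as the one at B3LYP-D3(BJ)/def2-SVP less 5.0 kcal/mol, allowing 1.6 kcal/mol (how far that span reaches from its median); such a margin covers the move from one level to the other and says nothing of the error left at the second.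

Applied to this step, the rule turns -27.4 kcal/mol into -32.4 kcal/mol (less 5.0 kcal/mol), where ωB97M-V/def2-TZVP gives -33.3 kcal/mol; the two values lie 0.9 kcal/mol apart, inside the margin.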